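Which bonds change in `FC(F)(F)O[C:7]([O:5][CH2:4][CH:1]=[CH2:2])=[CH2:3]>>FC(F)(F)O[C:7](=[O:5])[CH2:3][CH2:2][CH:1]=[CH2:4]`, and how high is the barrier?

Start with the groups on the left-hand structure. C7 carries three things: a double bond to the methylene end C3, the trifluoromethoxy group, and O5. O5 links C7 to C4, and C4 is the oxygen-bound methylene carbon of an allyl group. Next to C4 stands C1, which carries one hydrogen, and C1 is double-bonded to the terminal methylene carbon C2.

Now read along the chain: C3, C7, O5, C4, C1, C2. That makes six atoms in a row with a double bond at each end, and O5-C4 is the bond in the middle. The two ends of the row, C3 and C2, are both methylene carbons. The trifluoromethoxy group stands on C7 on both sides of the arrow, and nothing leaves or enters: the product has the same atoms as the reactant.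

What must change, then? C3-C2 forms, and this new bond joins the two ends of the chain. O5-C4 breaks. C7-O5 rises to a double bond, and C3-C7 drops to a single bond, so C7 becomes the carbonyl carbon of an ester group and O5 its carbonyl oxygen. On the allyl side, C4-C1 rises to a double bond and C1-C2 drops to a single bond, so C4 is the methylene end of a terminal alkene in the product. On the right, C3 and C2 are two methylene carbons joined to each other, with C7 on one side and C1 on the other.

The calculation places all of these changes in one step, and at the saddle point the reacting atoms form a ring of six atoms in a chair.

Energies are electronic, at B3LYP-D3(BJ)/def2-SVP; the barrier is counted from the minimum at the reactant end of the path; each number in a solvent rests on single points at the gas-phase geometries and is set against the gas phase; 0.5 kcal/mol or less counts as about the same. For this step the calculation finds a barrier of 16.3 kcal/mol in the gas phase. Acetonitrile lowers the barrier by 1.1 kcal/mol in the conductor-like model and lowers it by 1.4 kcal/mol in SMD. Toluene lowers the barrier by 0.6 kcal/mol in the conductor-like model and lowers it by 0.8 kcal/mol in SMD. Acetonitrile and toluene leave the barrier about where the other does, 0.5 kcal/mol apart, both in the conductor-like model. By charge is meant the IAO charge. The labelled atoms are the six of the chain as drawn, C1, C2, C3, C4, O5 and C7, and at them C3-C2 forms, O5-C4 breaks, C7-O5 and C4-C1 rise to double bonds, and C3-C7 and C1-C2 drop to single bonds. At the transition state the labelled atoms bear 0.13 e more charge, signs aside, than at the reactant end of the path. Take 100 steps computed alike whose labelled atoms bear over 0.10 e more charge, signs aside, at the transition state: acetonitrile in the conductor-like model lowers the barrier in 71 of them, leaves it about the same in 20 and raises it in 9; this step is among the 71 with the lower barrier; in SMD acetonitrile lowers this step's barrier.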